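What can be read off the drawing before any number is asked for? The reactant `[H]/[N:1]=[CH:8]/[CH:5](ON)[CH:7]=O` has a central carbon, C5, that carries three things: an aminooxy group through its oxygen, the formyl carbon C7, and the imine carbon C8. C8 is doubly bonded to N1, and N1 bears a hydrogen. In the product `NO/[CH:5]=[CH:8]\[NH:1][CH:7]=O` the formyl group sits on nitrogen. The bond N1-C7 forms and the bond C7-C5 breaks. The drawn double bond moves as well: C5-C8 rises to a double bond, while N1-C8 drops to a single bond. The reacting atoms N1, C8, C5 and C7 form a ring of four atoms at the transition state.

What would one guess from this alone? The forecaster reasoned that the lone pair on N1 would add to the carbonyl carbon C7 as the opening event. It expected C7-C5 to lengthen and break only afterwards, so that the path would show an addition stage and then a fragmentation stage. The forecaster argued that an acyl group should migrate more readily than an alkyl group, because the nucleophile could add to the carbonyl. It reasoned that the four-membered geometry would still cost something, and it expected a product-side driving force to offset this. From that balance the forecaster expected an intermediate barrier and a transition state lying centrally on the path.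

Each of these claims needs a number, and each number needs a convention. For everything below, the level is B3LYP-D3(BJ)/def2-SVP in the gas phase and the energies are given in electronic energy, unless something else is named; a barrier is counted from the minimum at the reactant end of the path. Also, the charges are IAO charges and the bond orders are of Wiberg's kind, in the IAO basis.

How high is the top of the path? The calculation finds a barrier of 53.5 kcal/mol in electronic energy above the minimum at the reactant end of the path at B3LYP-D3(BJ)/def2-SVP in the gas phase. A second treatment of the same geometries yields a barrier of 58.3 kcal/mol in electronic energy above the minimum at the reactant end of the path at ωB97M-V/def2-TZVP//B3LYP-D3(BJ)/def2-SVP in the gas phase. On the height, the blind forecast of 33.0 kcal/mol for the barrier in electronic energy above the minimum at the reactant end of the path at B3LYP-D3(BJ)/def2-SVP in the gas phase was 20.5 kcal/mol too low.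

Where on the path does that top lie? By the computed path, the transition state comes at 35% of the stretch of the path in which the bonds change. As to its position, the blind forecast that the transition state would be central holds: judged by how far the bond changes have come, the transition state is central.

Which of the two bonds at C7 has the lead? Two markers speak to this question. N1-C7 is half changed at 32% of the stretch of the path in which the bonds change. C7-C5 is half changed at 33% of that stretch. At the saddle point itself, C7-C5 and N1-C7 are about equally far along at the transition state. The sequence: the blind forecast that N1-C7 would change before C7-C5 along the path stays open: the calculation does not settle it.

Does the path divide into parts? The forecast that the path would run in two stages does not hold: the path has a single stage.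

What does the molecule look like once the top is passed? The things to inspect are the distance from C7 to its old partner C5 and the distance to its new partner N1. In the middle of the stretch the situation is this: 50% into the stretch of the path in which the bonds change, the electronic energy at B3LYP-D3(BJ)/def2-SVP in the gas phase stands at 36.6 kcal/mol above the minimum at the reactant end of the path; N1-C7 is 1.50 Å long (bond order 0.89), C7-C5 is 2.39 Å long (0.07).

What remains to be asked is where the atoms and the energy stand at the product end, and the same two distances are the ones to check. There, 99% into that stretch the energy stands at -3.9 kcal/mol; N1-C7 is 1.42 Å long (bond order 1.04), C7-C5 is 2.91 Å long (0.01).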